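`C[c:8]1[n:1][nH][c:9](O)[c:5]1C`

A methyl group sits on C8, another methyl group on C5 and a hydroxyl group on C9 in this reaction: `C[c:8]1[n:1][nH][c:9](O)[c:5]1C>>C[C:8]1=[C:5](C)[C:9]2(O)N[N:1]12`. A carbon-nitrogen bond forms, an aromatic carbon-carbon bond becomes a double bond, an aromatic carbon-carbon bond becomes a single bond, two aromatic carbon-nitrogen bonds become single bonds and an aromatic nitrogen-nitrogen bond becomes a single bond: this pattern the step shares with the other members of its class, steps that start from one molecule, all from two public data sets, all recomputed alike. The class takes in which changing bonds share an atom and leaves out all else in a structure; in size the members go up to 10 non-hydrogen atoms.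

The starting molecule, `C[c:8]1[n:1][nH][c:9](O)[c:5]1C`, is a five-membered aromatic ring of three carbons and two neighbouring nitrogens. Going round the ring from C8, the atoms are N1, the nitrogen that carries hydrogen, C9 and C5, and C5 closes back onto C8. N1 carries neither hydrogen nor any group. C9 and N1 stand across the ring from each other, with the hydrogen-bearing nitrogen between them. A new bond C9-N1 forms across the ring. C9-C5 drops to a single bond, C8-N1 drops to a single bond, and C8-C5 rises to a double bond. The product, `C[C:8]1=[C:5](C)[C:9]2(O)N[N:1]12`, is a bicycle of a three-membered ring and a four-membered ring that share the new bond. The three-membered ring holds both nitrogens and C9; the four-membered ring holds N1, C8, C5 and C9. C9 now bears the hydroxyl group and single bonds to C5, N1 and the other nitrogen. N1 now bears three single bonds, to C8, C9 and that same nitrogen.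

Barriers from the minimum at the reactant end of the path, in electronic energy, in the gas phase, on geometries optimised at B3LYP-D3(BJ)/def2-SVP. 90.3 kcal/mol at M06-2X/def2-TZVP, 88.3 kcal/mol at ωB97M-V/def2-TZVP: this step's barrier moves by -2.0 kcal/mol between the two. The 55 steps of its class computed alike show -2.1 kcal/mol in the median for that change, eight of ten between -2.4 kcal/mol and -1.7 kcal/mol: this step lies inside that span. Take the barrier at M06-2X/def2-TZVP of a next step computed alike and add the median of its class; the barrier at ωB97M-V/def2-TZVP should lie within 0.4 kcal/mol of that: the sum lay that near in eight of ten or more of the steps counted. This step itself: 90.3 kcal/mol at M06-2X/def2-TZVP against 88.3 kcal/mol at ωB97M-V/def2-TZVP, 2.0 kcal/mol apart; with the median added 88.2 kcal/mol, 0.1 kcal/mol apart: within the allowance. This step is one of the 55 steps counted.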